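In `FC(F)/[CH:2]=[CH:6]/[CH2:9][SiH3:8]>>FC(F)[C@@H:2]([CH:6]=[CH2:9])[SiH3:8]` a difluoromethyl group sits on C2, which carries a double bond to C6, while a silyl group, Si8, sits on the methylene carbon C9, joined to C6 by a single bond. On the right-hand side Si8 stands on C2, next to the difluoromethyl group, and C9 has become the terminal carbon of a vinyl group.

As drawn, from left to right, this step is a 1,3-silyl shift of an allylsilane.

Read atom by atom, Si8-C2 forms and Si8-C9 breaks, C9-C6 rises to a double bond and C6-C2 drops to a single bond. How high is the saddle point between the two ends? Is that height one number, or does it change with the kind of energy and with the point from which it is counted?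

For the figures that come now, barriers are counted from the reactant at its lowest located minimum; unless something else is named they are given in electronic energy, in the gas phase, at ωB97M-V/def2-TZVP//B3LYP-D3(BJ)/def2-SVP. On that convention the calculation gives a barrier in electronic energy above the reactant at its lowest located minimum at ωB97M-V/def2-TZVP//B3LYP-D3(BJ)/def2-SVP in the gas phase that comes to 48.0 kcal/mol. With zero-point energy included, the step has a barrier in electronic energy with zero-point energy above the reactant at its lowest located minimum at ωB97M-V/def2-TZVP//B3LYP-D3(BJ)/def2-SVP in the gas phase that comes to 47.1 kcal/mol. Enthalpy comes next, with a barrier in enthalpy above the reactant at its lowest located minimum at ωB97M-V/def2-TZVP//B3LYP-D3(BJ)/def2-SVP in the gas phase that comes to 46.6 kcal/mol. Going from electronic energy to enthalpy at B3LYP-D3(BJ)/def2-SVP in the gas phase lowers the barrier, counted from the reactant at its lowest located minimum, by 1.4 kcal/mol.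

The free energy of activation is the difference in Gibbs free energy between the transition state and the reactant, the quantity that enters the rate constant. The harmonic treatment yields a barrier in free energy (harmonic, 1 atm) above the reactant at its lowest located minimum at ωB97M-V/def2-TZVP//B3LYP-D3(BJ)/def2-SVP in the gas phase that comes to 48.2 kcal/mol. A second treatment of the low modes brings a barrier in free energy (low modes after Grimme, 1 atm) above the reactant at its lowest located minimum at ωB97M-V/def2-TZVP//B3LYP-D3(BJ)/def2-SVP in the gas phase that comes to 48.0 kcal/mol. Changing the standard state, the harmonic treatment has a barrier in free energy (harmonic, 1 M) above the reactant at its lowest located minimum at ωB97M-V/def2-TZVP//B3LYP-D3(BJ)/def2-SVP in the gas phase that comes to 48.2 kcal/mol. With the same change, the second treatment has a barrier in free energy (low modes after Grimme, 1 M) above the reactant at its lowest located minimum at ωB97M-V/def2-TZVP//B3LYP-D3(BJ)/def2-SVP in the gas phase that comes to 48.0 kcal/mol.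

From where is the barrier counted? Each of these figures starts at the reactant at its lowest located minimum. The minimum at the reactant end of the path is a starting point of its own, and from there the calculation arrives at a barrier in electronic energy above the minimum at the reactant end of the path at ωB97M-V/def2-TZVP//B3LYP-D3(BJ)/def2-SVP in the gas phase that comes to 47.3 kcal/mol.

The step shows a reaction energy of 1.1 kcal/mol in electronic energy between the minima at the two ends of the path at B3LYP-D3(BJ)/def2-SVP in the gas phase. The path has a reaction energy of 1.2 kcal/mol in electronic energy between the minima at the two ends of the path at ωB97M-V/def2-TZVP//B3LYP-D3(BJ)/def2-SVP in the gas phase.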